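Take the reactant, `COC(OC)[C@@:6]1(C)[CH2:1][C:8](=O)[O:4]1`, and read off what sits on the reacting atoms. The ring of this molecule has four atoms. C6 carries a methyl group and a dimethoxymethyl group, and it is joined to C1 and to the ring oxygen O4. C1 is a methylene carbon lying between C6 and C8. C8 is a carbonyl carbon, and it closes the ring through O4.

What has to happen? Two bonds break, C1-C6 and O4-C8, on opposite sides of the ring. C1-C8 rises to a double bond, and C6-O4 rises to a double bond. You are left with the ketone `COC(OC)C(C)=O` and the ketene `C=C=O`.

So what could you foresee from these structures alone? The forecaster reasoned that the two bonds should differ in character and should not break in step. It expected C1-C6 to go first. Breaking that bond should leave negative charge at C1, spread onto the carbonyl oxygen on C8, while positive charge at C6 should find support in the lone pairs of O4. The forecaster pictured a stretched arrangement with C1-C6 largely gone and O4-C8 still intact. That second bond should then give way as the two new double bonds finish forming. The forecaster expected the ketene to make the step strongly uphill, and it reasoned that the transition state should therefore resemble the products, with the ring largely opened. It judged that breaking a carbon-carbon bond in a four-membered ring would be costly. The forecaster expected one continuous stage, since the second bond should begin to lengthen before the first is severed.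

Now to the calculation, and to two conventions for everything that comes next. Barriers are counted from the minimum at the reactant end of the path; unless something else is named they are given in electronic energy, in the gas phase, at B3LYP-D3(BJ)/def2-SVP. Also, charges are IAO charges and bond orders are Wiberg bond orders in the IAO basis.

Where on the path is the top of the climb? The transition state lies at 57% of the stretch of the path in which the bonds change. The blind forecast that the transition state would be late does not hold: judged by how far the bond changes have come, the transition state is central.

Stop at the summit and look at the two ring bonds that are breaking: at 57% of the stretch of the path in which the bonds change the electronic energy at B3LYP-D3(BJ)/def2-SVP in the gas phase is 52.1 kcal/mol above the minimum at the reactant end of the path, with C1-C6 at 2.36 Å (bond order 0.30), O4-C8 at 1.67 Å (0.54).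

How high is that summit, counted from the ring? The calculation arrives at a 52.1 kcal/mol barrier in electronic energy above the minimum at the reactant end of the path at B3LYP-D3(BJ)/def2-SVP in the gas phase. Right beside it stands a 56.6 kcal/mol barrier in electronic energy above the minimum at the reactant end of the path at ωB97M-V/def2-TZVP//B3LYP-D3(BJ)/def2-SVP in the gas phase. On the height of the climb, the blind forecast of 47.0 kcal/mol for the barrier in electronic energy above the minimum at the reactant end of the path at B3LYP-D3(BJ)/def2-SVP in the gas phase lies 5.1 kcal/mol under the calculated value.

Now go on toward the product end and look at the same two ring bonds again: at 98% of the stretch of the path in which the bonds change the electronic energy at B3LYP-D3(BJ)/def2-SVP in the gas phase is 38.3 kcal/mol above the minimum at the reactant end of the path, with C1-C6 at 2.72 Å (bond order 0.03), O4-C8 at 2.18 Å (0.10).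

Do the two bonds change together or one after the other? Concerning the sequence, the blind forecast that C1-C6 would change before O4-C8 along the path has the numbers leaning its way: they put C1-C6 ahead, though not by enough on every measure for a firm call.

And what of the overall shape of the path? The forecast that the path would run in one stage holds: the path runs in one stage.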